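Look at what sits on the reacting atoms in `CC/[CH:7]=[N+:1](/C)[O-:4].C[C:2](C(F)(F)F)=[CH2:3]>>CC[C@@H:7]1[N:1](C)[O:4][CH2:3][C@:2]1(C)C(F)(F)F`. C7 carries an ethyl group and a hydrogen, and it is double-bonded to N1. N1 carries a methyl group and O4, the formally negative oxygen. On the other molecule, C2 bears a methyl group and a trifluoromethyl group, while C3 is a bare methylene end.

As drawn, from left to right, this step is a 1,3-dipolar cycloaddition of a nitrone to an alkene.

What must change? Two bonds form, C7-C2 and O4-C3. C7-N1 drops to a single bond, and so does C2-C3. The product holds a ring of five atoms: C7, N1, O4, C3 and C2.

How high should the barrier be, judging from the structures alone? The forecaster reasoned that the trifluoromethyl group should improve the electronic match between the two molecules. It expected the bond to the fully substituted carbon C2 to be costly, and it expected the ethyl group on C7 to add further cost. The forecaster concluded that the barrier should lie somewhat above that of simpler nitrone additions. And the energy of the whole step? The forecaster reasoned that trading two pi bonds for two sigma bonds should make the step exothermic. It expected the new quaternary carbon beside a tertiary one to give some of that back, and it expected the lost conjugation of the nitrone to do the same.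

What does the calculation say? Here the level is ωB97M-V/def2-TZVP//B3LYP-D3(BJ)/def2-SVP in the gas phase, energies are told in electronic energy and a barrier is measured from the separated molecules, save where something else is named. You begin with a barrier of 16.8 kcal/mol at ωB97M-V/def2-TZVP//B3LYP-D3(BJ)/def2-SVP in the gas phase, in electronic energy, above the separated molecules. The blind forecast of 17.5 kcal/mol for the barrier in electronic energy above the separated molecules at ωB97M-V/def2-TZVP//B3LYP-D3(BJ)/def2-SVP in the gas phase came out 0.7 kcal/mol too high, which counts as a hit.

Now walk through the other kinds of energy, one at a time. Zero-point energy comes first, with a barrier of 18.3 kcal/mol at ωB97M-V/def2-TZVP//B3LYP-D3(BJ)/def2-SVP in the gas phase, in electronic energy with zero-point energy, above the separated molecules. Enthalpy comes next, with a barrier of 17.6 kcal/mol at ωB97M-V/def2-TZVP//B3LYP-D3(BJ)/def2-SVP in the gas phase, in enthalpy, above the separated molecules. Free energy brings a barrier of 32.1 kcal/mol at ωB97M-V/def2-TZVP//B3LYP-D3(BJ)/def2-SVP in the gas phase, in free energy (harmonic, 1 atm), above the separated molecules. Treat the low modes after Grimme and you get a barrier of 32.3 kcal/mol at ωB97M-V/def2-TZVP//B3LYP-D3(BJ)/def2-SVP in the gas phase, in free energy (low modes after Grimme, 1 atm), above the separated molecules.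

The standard state is the reference concentration for which a free energy is quoted: for dissolved molecules a molar concentration, for a gas a reference pressure. On the molar scale the harmonic treatment gives a barrier of 30.2 kcal/mol at ωB97M-V/def2-TZVP//B3LYP-D3(BJ)/def2-SVP in the gas phase, in free energy (harmonic, 1 M), above the separated molecules. The Grimme treatment, on that same scale, gives a barrier of 30.5 kcal/mol at ωB97M-V/def2-TZVP//B3LYP-D3(BJ)/def2-SVP in the gas phase, in free energy (low modes after Grimme, 1 M), above the separated molecules.

Where does the count start? Every barrier so far stands above the separated molecules. The two molecules also form a complex, a minimum at the reactant end of the path. Counted from that complex, you find a barrier of 22.4 kcal/mol at ωB97M-V/def2-TZVP//B3LYP-D3(BJ)/def2-SVP in the gas phase, in electronic energy, above the complex of the two partners. Free energy from the same zero gives a barrier of 26.0 kcal/mol at ωB97M-V/def2-TZVP//B3LYP-D3(BJ)/def2-SVP in the gas phase, in free energy (harmonic, 1 atm), above the complex of the two partners.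

Where does the step lead? The step has a reaction energy of -28.4 kcal/mol at ωB97M-V/def2-TZVP//B3LYP-D3(BJ)/def2-SVP in the gas phase, in electronic energy, between the separate, relaxed molecules of the two sides. The blind forecast of -30.0 kcal/mol for the reaction energy in electronic energy between the separate, relaxed molecules of the two sides at ωB97M-V/def2-TZVP//B3LYP-D3(BJ)/def2-SVP in the gas phase came out 1.6 kcal/mol too low, which counts as a hit. The path has a reaction energy of -22.9 kcal/mol at ωB97M-V/def2-TZVP//B3LYP-D3(BJ)/def2-SVP in the gas phase, in electronic energy, between the minima at the two ends of the path.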